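Student: How far does the barrier for this cycloaddition differ from one level of theory to the next?

Tutor: Let us read the structures before we ask for any energy. The ring partner is `Br[c:2]1[cH:6][cH:3]o[cH:5]1`, a ring of five atoms with one oxygen. That oxygen is bonded to C3 and to C5. C2 bears the bromine and is joined to C5 and to C6, and C6 is joined to C3. The other partner is `O=C(C(F)(F)F)[CH:4]=[CH2:9]`. Its C4 carries the carbonyl group, which in turn holds the trifluoromethyl group, and C9 is a plain methylene end.

Now the product, `O=C(C(F)(F)F)[C@@H:4]1[C@@H:5]2O[C@@H:3]([CH:6]=[C:2]2Br)[CH2:9]1`. C3-C9 forms and C5-C4 forms, so the oxygen becomes a bridge between C3 and C5. C3-C6 drops to a single bond, C2-C5 drops to a single bond, and C9-C4 drops to a single bond. C6-C2 rises to a double bond, with the bromine still on C2. At the saddle point the reacting atoms form a ring of six atoms, and its shape is exo with the enone s-cis.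

One convention comes ahead of the energies: the level is B3LYP-D3(BJ)/def2-SVP in the gas phase and the energies are given in electronic energy, unless something else is named; a barrier is counted from the separated molecules. The saddle point and the minima on both sides were optimised there, and every other level is a single point on those structures.

What does going to each of the other levels do to the barrier? Take the same functional name with the other basis set to begin with: set against B3LYP-D3(BJ)/def2-SVP, B3LYP/6-31G(d)//B3LYP-D3(BJ)/def2-SVP raises the barrier, counted from the separated molecules, by 7.9 kcal/mol, both in electronic energy in the gas phase (this shift includes the effect of dropping the dispersion correction). Next comes the other functional name with the basis set of the optimisation: set against B3LYP-D3(BJ)/def2-SVP, ωB97X-D/def2-SVP//B3LYP-D3(BJ)/def2-SVP raises the barrier, counted from the separated molecules, by 3.2 kcal/mol, both in electronic energy in the gas phase. Then that functional name with the other basis set of the same family: set against B3LYP-D3(BJ)/def2-SVP, ωB97X-D/def2-TZVP//B3LYP-D3(BJ)/def2-SVP raises the barrier, counted from the separated molecules, by 6.5 kcal/mol, both in electronic energy in the gas phase.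

How high, then, is the barrier itself at each level? In the calculation, with the saddle point and the minima on both sides kept as optimised at B3LYP-D3(BJ)/def2-SVP, the barrier in electronic energy above the separated molecules in the gas phase comes to 9.6 kcal/mol at B3LYP-D3(BJ)/def2-SVP, 17.6 kcal/mol at B3LYP/6-31G(d), 12.9 kcal/mol at ωB97X-D/def2-SVP and 16.1 kcal/mol at ωB97X-D/def2-TZVP.

What of the reaction energy, from the two partners to the bridged product? The optimisation's own level yields a -12.8 kcal/mol reaction energy in electronic energy between the separate, relaxed molecules of the two sides at B3LYP-D3(BJ)/def2-SVP in the gas phase. The single points bring a -6.7 kcal/mol reaction energy in electronic energy between the separate, relaxed molecules of the two sides at B3LYP/6-31G(d)//B3LYP-D3(BJ)/def2-SVP in the gas phase. After it stands a -18.2 kcal/mol reaction energy in electronic energy between the separate, relaxed molecules of the two sides at ωB97X-D/def2-SVP//B3LYP-D3(BJ)/def2-SVP in the gas phase. The list closes with a -13.9 kcal/mol reaction energy in electronic energy between the separate, relaxed molecules of the two sides at ωB97X-D/def2-TZVP//B3LYP-D3(BJ)/def2-SVP in the gas phase.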